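The question: for the step `NC(=O)[CH:5]=[CH2:6].Fc1cc(F)cc([C:10](=[O:8])[O:7][OH:2])c1>>NC(=O)[C@H:5]1[CH2:6][O:2]1.Fc1cc(F)cc([C:10]([OH:8])=[O:7])c1`, how high is the barrier, how long are the changing bonds at the transition state, and what does that transition state look like?

The forecaster could see the structures, the bonds that change, the level, the medium and what was asked, and it could see no number of the calculation. The step drawn here, read from left to right, is an epoxidation of an alkene by a peracid (the Prilezhaev reaction). Partner A is `[CH2:6]=[CH:5]C(N)=O`, which bears C5 and C6, and partner B is `[O:8]=[C:10]([O:7][OH:2])c1cc(F)cc(F)c1`, which bears H2, O2, O7, O8 and C10. The amide group stands on C5, and two fluorine atoms stand on the ring of partner B. As drawn, three bonds form, C6-O2, C5-O2 and H2-O8, and two break, O2-H2 and O2-O7. C6-C5 drops to a single bond, while O7-C10 rises to a double bond and C10-O8 drops to a single bond.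

The forecaster thought the amide group would make the double bond a poorer nucleophile toward the electrophilic oxygen. The two fluorine atoms should make the peracid a stronger electrophile and compensate in part. The forecaster reasoned that the alkene would remain sluggish. It reasoned that the gas phase would offer no solvent stabilisation of a polar transition state. The forecaster concluded that the barrier above the complex would be raised relative to a simple alkyl-substituted alkene. For the geometry, the forecaster pictured O2-O7 as substantially stretched at the transition state. O2-H2 should have lengthened only slightly, since the forecaster thought the proton would move late. With a deactivated alkene, the new carbon-oxygen bonds were expected to be fairly advanced. The forecaster concluded that the transition state would be central overall.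

The answer begins with the geometry of the path. The path runs in one stage. On the hydrogen side, the optimised structures show an O2-H2 distance of 0.99 Å at the reactant end of the path and an O2-H2 distance of 1.02 Å at the transition state. The forecast of 1.02 Å for O2-H2 is exactly the calculated value and counts as a hit. For the oxygen-oxygen link, the path has an O2-O7 distance of 1.43 Å at the reactant end of the path and an O2-O7 distance of 1.83 Å at the transition state. The forecast of 1.85 Å for O2-O7 is 0.02 Å longer than the calculated value and counts as a hit. Around the alkene, C5-O2 at the transition state, 2.17 Å, is longer than C6-O2, 1.98 Å. The finished ring has a C6-O2 distance of 1.43 Å at the product end of the path and a C5-O2 distance of 1.43 Å. The new partner of the hydrogen stands at an H2-O8 distance of 1.59 Å at the transition state, on the way to an H2-O8 distance of 0.99 Å at the product end of the path.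

Bond orders are Wiberg bond orders in the IAO basis and charges are IAO charges, at B3LYP-D3(BJ)/def2-SVP. The next question is how far each bond has come. The bond order of C6-O2 at the transition state, 0.36, is larger than that of C5-O2, 0.27, and the bond order of O2-H2 at the transition state, 0.69, is larger than that of O2-O7, 0.52. O2-O7 has made 47% of its change in bond order at the transition state, C6-O2 has made 38% of its change in bond order and C5-O2 has made 29% of its change in bond order. On the hydrogen side, H2-O8 has made 14% of its change in bond order, and O2-H2 has made 13% of its change in bond order. Along the path H2-O8 and O2-H2 change together. Along the path O2-H2 lags behind O2-O7. The several forming and breaking bonds have made 28% of their change in bond order on average at the transition state. The blind forecast that the transition state would be central does not hold: the saddle point is early.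

Then come the partners as a pair: what charge passes between them, and what each pays in shape. Between the two, partner A has given up 0.31 e of charge at the transition state, and partner B has taken up 0.31 e of charge at the transition state. Within partner B, the calculation has O7 with a charge of -0.16 e at the reactant end of the path and O7 with a charge of -0.34 e at the transition state. The frontier orbitals include the HOMO of partner A at -6.9 eV at B3LYP-D3(BJ)/def2-SVP and the LUMO of partner B at -2.3 eV at B3LYP-D3(BJ)/def2-SVP. The gap from the HOMO of partner B to the LUMO of partner A at B3LYP-D3(BJ)/def2-SVP, 6.4 eV, is larger than the gap from the HOMO of partner A to the LUMO of partner B at B3LYP-D3(BJ)/def2-SVP, 4.6 eV.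

What remains is energy. For the energies, the level is ωB97M-V/def2-TZVP//B3LYP-D3(BJ)/def2-SVP in the gas phase, the energies are given in electronic energy with zero-point energy and a barrier is counted from the complex of the two partners, unless something else is named. The electronic distortion energy of partner A at B3LYP-D3(BJ)/def2-SVP in the gas phase, 3.9 kcal/mol, is smaller than that of partner B, 26.9 kcal/mol. Against that cost stands an electronic interaction energy of -18.3 kcal/mol between the two distorted partners at the transition state at B3LYP-D3(BJ)/def2-SVP in the gas phase. Across the whole step the calculation has a reaction energy of -55.4 kcal/mol at ωB97M-V/def2-TZVP//B3LYP-D3(BJ)/def2-SVP in the gas phase, in electronic energy with zero-point energy, between the minima at the two ends of the path. Two continuum media were also tried. The barrier, counted from the separated molecules, rises by 1.4 kcal/mol on the way from the gas phase into the SMD (solvation model based on density) continuum model of acetonitrile, at B3LYP-D3(BJ)/def2-SVP, in electronic energy. The barrier, counted from the separated molecules, moves by 0.6 kcal/mol on the way from the gas phase into the SMD (solvation model based on density) continuum model of toluene, at B3LYP-D3(BJ)/def2-SVP, in electronic energy: the two values count as about the same. On the height of the barrier itself, with the saddle point and the minima on both sides kept as optimised at B3LYP-D3(BJ)/def2-SVP, the barrier in electronic energy with zero-point energy above the complex of the two partners in the gas phase comes to 19.0 kcal/mol at B3LYP-D3(BJ)/def2-SVP, 17.0 kcal/mol at B3LYP-D3(BJ)/6-31G(d), 31.1 kcal/mol at M06-2X/6-31G(d), 26.8 kcal/mol at ωB97X-D/def2-TZVP and 27.9 kcal/mol at ωB97M-V/def2-TZVP. The blind forecast of 20.5 kcal/mol for the barrier in electronic energy with zero-point energy above the complex of the two partners at ωB97M-V/def2-TZVP//B3LYP-D3(BJ)/def2-SVP in the gas phase lies 7.4 kcal/mol under the calculated value.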